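Notes to self on a blind forecast and how it came out, item by item. What the forecaster could see: the two drawn reactants, the drawn product, the bonds that change, and the level and medium asked about. What it could not see: any computed length, bond order, charge or energy.

The structures come before anything else. The whole step is `C/[CH:3]=[CH:7]/[CH:4]=[CH2:6].O=C/[CH:8]=[CH:5]/Cl>>C[C@@H:3]1[CH:7]=[CH:4][CH2:6][C@H:5](Cl)[C@H:8]1C=O`. To fix the names, partner A is `[CH2:6]=[CH:4]/[CH:7]=[CH:3]/C`, which bears C3, C4, C6 and C7, and partner B is `O=C/[CH:8]=[CH:5]/Cl`, which bears C5 and C8. In the four-carbon chain of partner A, C3 carries a methyl group and C6 is the unsubstituted methylene end. In partner B, C8 carries the aldehyde group and C5 carries chlorine. C6-C5 forms and C3-C8 forms, so a six-membered ring closes in the product. In the drawn product the only double bond left in that ring sits between C4 and C7. The path studied here is the exo one, with the aldehyde's carbonyl group s-cis to the reacting double bond beside it.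

Now the forecast, shortened. The forecaster reasoned that the aldehyde group would make the chlorine-bearing alkene the taker of electron density. It reasoned that the methyl group would push density to the far end of the chain, and that the aldehyde would pull hardest on the carbon beta to it. The bond between those two carbons was therefore expected to be the shorter of the two at the saddle point. The other new bond would join two substituted carbons, and the forecaster expected it to stay longer. For the barrier, the forecaster thought that the exo arrangement and the chlorine would each cost something. It reasoned that the price of gathering two molecules into one ordered arrangement would come on top of the electronic part. The forecaster concluded that the transition state would lie early, because it pictured both new bonds as still long there and the chain's conjugation as still largely kept.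

On to the calculation, geometry before energy. The reacting atoms form a ring of six atoms at the saddle point, which has a single imaginary frequency of 472i cm-1. The optimised structure shows a C6-C5 distance of 2.04 Å at the transition state. For this bond, the forecast of 2.15 Å for C6-C5 was 0.11 Å too long, which counts as a hit. The second new bond comes out with a C3-C8 distance of 2.57 Å. The forecast of 2.35 Å for C3-C8 was 0.22 Å too short.

How far along are the two bonds? A convention is needed here: charges are IAO charges and bond orders are Wiberg bond orders in the IAO basis, at B3LYP-D3(BJ)/def2-SVP. By that measure, C6-C5 has made 46% of its change in bond order at the transition state, and C3-C8 has made 23% of its change in bond order. As a mean, the two forming bonds have made 34% of their change in bond order on average. On where the saddle point sits along the path: the blind forecast that the transition state would be early holds: the transition state is early.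

Finally the energy, with its convention stated once: barriers are counted from the separated molecules; unless something else is named they are given in free energy (harmonic, 1 M), in the gas phase, at ωB97M-V/def2-TZVP//B3LYP-D3(BJ)/def2-SVP. Two other functionals on the same geometries are worth keeping in the notes. One gives a 30.4 kcal/mol barrier in free energy (harmonic, 1 M) above the separated molecules at M06-2X/def2-TZVP//B3LYP-D3(BJ)/def2-SVP in the gas phase. Another gives a 32.2 kcal/mol barrier in free energy (harmonic, 1 M) above the separated molecules at ωB97X-D/def2-TZVP//B3LYP-D3(BJ)/def2-SVP in the gas phase. The reference value for these notes is a 31.2 kcal/mol barrier in free energy (harmonic, 1 M) above the separated molecules at ωB97M-V/def2-TZVP//B3LYP-D3(BJ)/def2-SVP in the gas phase. Set against that number, the blind forecast of 30.0 kcal/mol for the barrier in free energy (harmonic, 1 M) above the separated molecules at ωB97M-V/def2-TZVP//B3LYP-D3(BJ)/def2-SVP in the gas phase was 1.2 kcal/mol too low, which counts as a hit.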